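`C[C:5]#[N+:1][CH2-:7].C[C:2]#[C:4]c1ccccc1F>>C[C:5]1=[N:1][CH2:7][C:2](C)=[C:4]1c1ccccc1F`

`[CH:5]#[N+:1][CH2-:7].C[C:2]#[C:4]c1ccccc1F>>C[C:2]1=[C:4](c2ccccc2F)[CH:5]=[N:1][CH2:7]1`

As drawn, from left to right, either reaction is a 1,3-dipolar cycloaddition of a nitrile ylide to an alkyne.

The single change between the two structures lies on C5 of the nitrile ylide: the methyl member carries a methyl group there, and the hydrogen member carries a hydrogen. Each ylide is a chain of three heavy atoms, running from C5 through N1 to the methylene end C7; as drawn, N1 bears the positive formal charge and C7 the negative one. The partner in both reactions is one alkyne, in which C2 bears a methyl group and C4 bears a phenyl ring with fluorine in the ortho position. Two bonds form, C5-C4 and C7-C2, and no bond breaks as drawn. C4-C2, a triple bond in the alkyne, is a double bond in the product. The varied group stands directly on C5, an atom that gains a bond, and N1 separates it from C7, the other ylide atom that gains one. Each product is a neutral five-membered ring with one nitrogen atom. Its ring runs through C5, N1, C7, C2 and C4, with C5 doubly bonded to the ring nitrogen and C7 now a ring methylene.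

All barriers here come from one level, B3LYP-D3(BJ)/def2-SVP, in the gas phase; no structure is optimised anew for the other kind of energy: geometries and harmonic frequencies are those of B3LYP-D3(BJ)/def2-SVP; a gap is called only where it is larger than 1.0 kcal/mol; a barrier means, for both members, the height above the separated molecules; to get the zero-point-corrected energy, the harmonic vibrations' zero-point energy is added to the electronic energy.

In electronic energy one finds a barrier of 5.2 kcal/mol for the methyl member and of 8.7 kcal/mol for the hydrogen member; the methyl member's is the lower by 3.5 kcal/mol.

For the methyl member the barrier in the zero-point-corrected energy is 6.1 kcal/mol, for the hydrogen member it is 9.8 kcal/mol; the methyl member's is the lower by 3.7 kcal/mol.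

From electronic energy to the zero-point-corrected energy the methyl member's barrier moves by +0.9 kcal/mol and the hydrogen member's by +1.1 kcal/mol; the gap between the two, counted as the hydrogen member's barrier less the methyl member's, changes from +3.5 kcal/mol to +3.7 kcal/mol, by 0.2 kcal/mol.

Taking the counted pairs of the class together, 136 pairs of 153 reactions, a barrier's move has a median size of 0.9 kcal/mol, a gap's move one of 0.2 kcal/mol, and eight of ten gaps move by no more than 0.4 kcal/mol; where the gap is called in electronic energy, in 99 pairs, the order holds in the zero-point-corrected energy in 94, turns in none and is too close to call in 5; this pair is among those counted.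

Turning to a further pair of the class, take the gap in electronic energy as the estimate of the gap in the zero-point-corrected energy, usually to within 0.4 kcal/mol; a barrier by itself moves by 0.9 kcal/mol in the median, at least twice as far as a gap (0.2 kcal/mol); these numbers are on the change of the kind of energy alone, not on how true the harmonic treatment is.

For this pair the gap's move is 0.2 kcal/mol: within the 0.4 kcal/mol of eight in ten; the order of the two holds, with the methyl member the lower in electronic energy as in the zero-point-corrected energy.

How often such an estimate holds was counted on some computed cases of the class; for further cases it may hold less often.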